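`COC(OC)[C@H:5](C(C)C)[C:7](=O)[N:9]=[N+:6]=[N-:1]`

C5 is the carbon to look at first. It carries one hydrogen, an isopropyl group and a dimethoxymethyl group, whose acetal carbon stands right next to C5 and holds two methoxy groups. The remaining bond from C5 goes to C7, the carbonyl carbon of an acyl azide. C7 holds its oxygen by a double bond and bears the azide chain through N9. The three nitrogens run N9, N6, N1 in a line of bonds, with a formal plus charge on N6 and a formal minus charge on N1. The reaction as drawn is `COC(OC)[C@H:5](C(C)C)[C:7](=O)[N:9]=[N+:6]=[N-:1]>>COC(OC)[C@H:5](C(C)C)[N:9]=[C:7]=O.[N:6]#[N:1]`. As drawn, from left to right, this step is a Curtius rearrangement.

One molecule stands on the left and two stand on the right. One product is an isocyanate that keeps the isopropyl and dimethoxymethyl groups on C5. The other is molecular nitrogen, built from N6 and N1.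

Going through the reacting atoms one at a time gives the whole account of the step. N9-N6 breaks, and that releases the nitrogen molecule. C5-C7 breaks, which takes C5 off the carbonyl carbon. C5-N9 forms, which puts C5 on nitrogen. That makes one new bond and two lost ones.

Two further bonds stay in place and change their order. C7-N9 rises to a double bond, and N6-N1 rises to a triple bond.

Each atom can be checked against the drawing. C5 swaps C7 for N9 and keeps its hydrogen, its isopropyl group and its dimethoxymethyl group. N9 starts with C7 and N6 as neighbours and ends with C7 and C5. C7 starts with three neighbours, namely C5, N9 and its oxygen, and ends with two, N9 and that same oxygen, each joined by a double bond. The formal charges on N6 and N1 are gone on the right-hand side.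

C5 is a stereocentre on both sides as drawn, with N9 written in the place held by C7. No hydrogen moves anywhere in the step, and nothing from outside enters. The acetal carbon and its two methoxy groups stay as they are, next to C5 on both sides.

Counted from the minimum at the reactant end of the path, the energies are electronic, at B3LYP-D3(BJ)/def2-SVP in the gas phase; how far a bond has come is measured by the share made of its change in Wiberg bond order from end to end of the path. This step's barrier is 33.4 kcal/mol and its reaction energy -48.3 kcal/mol. The saddle point has C5-N9 at 2.18 Å (bond order 0.16), C5-C7 at 1.59 Å (bond order 0.78) and N9-N6 at 1.80 Å (bond order 0.48). At the saddle point the three forming and breaking bonds have come 34% of their way on the mean; its class, 165 steps computed alike, has a median of 35%, with eight of ten from 33% to 36%: this step lies at the lower edge of that span, within a point of its end. Up to a reaction energy of -47.7 kcal/mol, their median, these steps make up the more downhill half, with saddle points at a median of 35%; the other half at 35%: within a point of each other: in this class the two halves do not part; this step is of the more downhill half. Beside two other classes computed alike, from the most downhill on, each with its median reaction energy and the median of how far the bonds have come at its saddle points: this step's own class, 165 steps: -47.7 kcal/mol, 35%; 299 steps of the kind a 1,3-dipolar cycloaddition of a sulfine (a thiocarbonyl oxide) to an alkene: -30.6 kcal/mol, 37%; 210 steps of the kind an electrocyclic ring opening of a cyclobutene: -9.5 kcal/mol, 45%. A next step of this step's class has 2 points to allow for around the class's median: eight of ten or more of its steps keep within that. With the geometries unchanged, a better level, ωB97M-V/def2-TZVP, gives this step a barrier of 25.4 kcal/mol and a reaction energy of -56.6 kcal/mol. At ωB97M-V/def2-TZVP the median reaction energy for this step's class would be about -56 kcal/mol in place of -47.7 kcal/mol. At ωB97M-V/def2-TZVP the median reaction energy for the 1,3-dipolar cycloaddition of a sulfine to an alkene would be about -27 kcal/mol in place of -30.6 kcal/mol.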